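Note to self, groups on the reacting atoms, straight from the drawing: `COC(OC)[C:2]#[N+:4][N-:9]/[C:6](C1CC1)=[N:5]/C>>COC(OC)[c:2]1[n:5](C)[c:6](C2CC2)[n:9][n:4]1`. C2 carries the dimethoxymethyl group and is the carbon end of the triple bond to N4. N4 bears the formal plus charge, and N9 next to it bears the formal minus charge. C6 carries the cyclopropyl group and a double bond to N5, and N5 carries the methyl group.

Walk along the open chain: C2, N4, N9, C6, N5. Its two ends are C2 and N5, so C2-N5 closes a ring. On the right of the drawing, C6-N5 drops to a single bond and N9-C6 rises to a double bond. The drawn triple bond C2-N4 becomes a ring bond. The three groups stay where they were, and the formal charges are gone from the product, a five-membered ring.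

As drawn, from left to right, this step is a ring closure of an N-imidoyl nitrile imine to a 4H-1,2,4-triazole.

The saddle point and the minima on both sides were optimised at B3LYP-D3(BJ)/def2-SVP in gas phase. Every other level in these notes is a single point on those geometries.

Open questions. How high is the saddle point for closing C2-N5, counted from the open chain? What energy separates the two ends of the path? How far do those two numbers differ from level to level?

For the numbers below, energies are given in electronic energy at B3LYP-D3(BJ)/def2-SVP in the gas phase and a barrier is counted from the minimum at the reactant end of the path, unless something else is named.

The calculation finds a 5.0 kcal/mol barrier at B3LYP-D3(BJ)/def2-SVP in the gas phase, in electronic energy, above the minimum at the reactant end of the path. Beside it stands a reaction energy of -58.6 kcal/mol at B3LYP-D3(BJ)/def2-SVP in the gas phase, in electronic energy, between the minima at the two ends of the path.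

Plan for the rest: take the dispersion term away, then change the basis set, then change functional and basis set at once.

With the dispersion term left out, the same geometries carry a 6.1 kcal/mol barrier at B3LYP/def2-SVP//B3LYP-D3(BJ)/def2-SVP in the gas phase, in electronic energy, above the minimum at the reactant end of the path. The two ends of the path then come to a reaction energy of -55.9 kcal/mol at B3LYP/def2-SVP//B3LYP-D3(BJ)/def2-SVP in the gas phase, in electronic energy, between the minima at the two ends of the path. What does the dispersion term do to the barrier? At B3LYP-D3(BJ)/def2-SVP, in electronic energy, the D3(BJ) dispersion term lowers the barrier, counted from the minimum at the reactant end of the path, by 1.1 kcal/mol.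

Now the basis set alone changes. This single point yields a 5.3 kcal/mol barrier at B3LYP-D3(BJ)/def2-TZVP//B3LYP-D3(BJ)/def2-SVP in the gas phase, in electronic energy, above the minimum at the reactant end of the path, and for the ends of the path a reaction energy of -56.1 kcal/mol at B3LYP-D3(BJ)/def2-TZVP//B3LYP-D3(BJ)/def2-SVP in the gas phase, in electronic energy, between the minima at the two ends of the path. With B3LYP-D3(BJ)/def2-SVP as the reference, B3LYP-D3(BJ)/def2-TZVP//B3LYP-D3(BJ)/def2-SVP moves the barrier, counted from the minimum at the reactant end of the path, by no more than 0.3 kcal/mol, in electronic energy in the gas phase: the two values count as about the same.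

Finally, a different functional and a different basis set in one move. Here the saddle point comes out with a 5.7 kcal/mol barrier at M06-2X/6-311+G(d,p)//B3LYP-D3(BJ)/def2-SVP in the gas phase, in electronic energy, above the minimum at the reactant end of the path. The ends of the path stand at a reaction energy of -63.8 kcal/mol at M06-2X/6-311+G(d,p)//B3LYP-D3(BJ)/def2-SVP in the gas phase, in electronic energy, between the minima at the two ends of the path. With B3LYP-D3(BJ)/def2-SVP as the reference, M06-2X/6-311+G(d,p)//B3LYP-D3(BJ)/def2-SVP moves the barrier, counted from the minimum at the reactant end of the path, by no more than 0.7 kcal/mol, in electronic energy in the gas phase: the two values count as about the same.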